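Which bonds change when these two molecules react, and how high is the barrier they have to pass?

Let us start at the reactant end of the path and read the structures slowly, with the whole reaction in front of us: `C[C:9]#[N+:1][O-:2].CSC1=CC(=O)[CH:7]=[CH:4]C1=O>>CSC1=CC(=O)[C@@H:7]2[O:2][N:1]=[C:9](C)[C@@H:4]2C1=O`.

Two molecules stand on the left. In the first, `C[C:9]#[N+:1][O-:2]`, a methyl group sits on C9, C9 carries a triple bond to N1, and N1 is joined to O2. N1 bears a positive formal charge and O2 a negative one. The second molecule, `CSC1=CC(=O)[CH:7]=[CH:4]C1=O`, is a six-membered carbon ring with two carbonyl groups and a methylthio group. Its ring holds two carbon-carbon double bonds. One of them carries the methylthio group. The other, C4-C7, has a hydrogen on each carbon, and each of those two carbons is joined to a carbonyl carbon.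

Now the right side: `CSC1=CC(=O)[C@@H:7]2[O:2][N:1]=[C:9](C)[C@@H:4]2C1=O`. Here C9 is bonded to C4, and O2 is bonded to C7. A new five-membered ring has appeared, fused to the six-membered one. Walk round it: C7, O2, N1, C9, C4, and back to C7. C4-C7 is the bond that both rings share. Two bonds form, C9-C4 and O2-C7. C4-C7 drops to a single bond. C9-N1 is drawn triple on the left and double on the right. The formal charges on N1 and O2 are gone.

As drawn, from left to right, this step is a 1,3-dipolar cycloaddition of a nitrile oxide to an alkene. Along the path the bonds change in one stage.

Two conventions come in at this point. Here the level is B3LYP-D3(BJ)/def2-SVP in the gas phase, energies are told in electronic energy and a barrier is measured from the complex of the two partners, save where something else is named. By bond order is meant the Wiberg bond order in the IAO basis.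

Now to the path itself. Watch C9-C4 and O2-C7: at 3% of the stretch of the path in which the bonds change, the electronic energy at B3LYP-D3(BJ)/def2-SVP in the gas phase is 6.7 kcal/mol above the complex of the two partners, with C9-C4 at 2.63 Å (bond order 0.05), O2-C7 at 2.51 Å (0.07).

Where does the transition state lie? 40% of the stretch of the path in which the bonds change lies before the transition state.

How high does it stand? The calculation gives a barrier of 14.4 kcal/mol in electronic energy above the complex of the two partners at B3LYP-D3(BJ)/def2-SVP in the gas phase. Beside that figure stands a barrier of 16.1 kcal/mol in electronic energy above the complex of the two partners at ωB97M-V/def2-TZVP//B3LYP-D3(BJ)/def2-SVP in the gas phase.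

How far have the two forming bonds changed at that point? At the transition state the two forming bonds stand, on average, at 31% of their change in bond order; under 40% counts as early and over 60% as late, so it is early; the per cent of the stretch measures something else, the place on the way.

Then look at C9-C4 and O2-C7 again: at 50% of the stretch of the path in which the bonds change, the electronic energy at B3LYP-D3(BJ)/def2-SVP in the gas phase is 13.2 kcal/mol above the complex of the two partners, with C9-C4 at 2.04 Å (bond order 0.46), O2-C7 at 2.11 Å (0.37). The path goes on beyond the point at 50% of that stretch: the energy there is still 36.8 kcal/mol above the minimum at the product end of the path. The step as drawn has a reaction energy that comes to -23.6 kcal/mol in electronic energy between the minima at the two ends of the path at B3LYP-D3(BJ)/def2-SVP in the gas phase. This step's reaction energy is better taken from ωB97M-V/def2-TZVP, which on the same geometries gives -33.4 kcal/mol.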